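`Cc1ccc(N=[C:4]=[N:9]C)cc1.C[C:7](=[O:2])[OH:8]`

A methyl group sits on N9, a para-tolyl group on the other nitrogen next to C4, and a methyl group on the carbon C7 of the acid in the step as drawn, `Cc1ccc(N=[C:4]=[N:9]C)cc1.C[C:7](=[O:2])[OH:8]>>Cc1ccc(/N=[C:4](/[NH:9]C)[O:2][C:7](C)=[O:8])cc1`. The step drawn here, read from left to right, is an addition of a carboxylic acid to a carbodiimide over a ring of six, giving the O-acylisourea. The left side holds two separate molecules. The carbodiimide `C[N:9]=[C:4]=Nc1ccc(C)cc1` has C4 as its central carbon, with a double bond to N9. The acid `C[C:7](=[O:2])[OH:8]` is acetic acid, with H8 on the hydroxyl oxygen O8 and with O2 as its carbonyl oxygen. The right side holds one molecule, `C[NH:9]/[C:4](=N/c1ccc(C)cc1)[O:2][C:7](C)=[O:8]`, in which every heavy atom of both reactants is present. Two bonds are new on this side. C4-O2 forms, joining the central carbon of the carbodiimide to the oxygen that was the carbonyl oxygen of the acid. N9-H8 forms, and its hydrogen is the one that stood on O8. One bond is gone: O8-H8 breaks. The nitrogen that takes up the hydrogen is the one with the methyl group; the nitrogen with the para-tolyl group carries no hydrogen on either side. The drawn bond orders differ as well. N9-C4 drops to a single bond. O2-C7 drops to a single bond, and C7-O8 rises to a double bond. O8 is the carbonyl oxygen of the product, and O2 is the oxygen that links C4 to C7. No atom carries a formal charge on either side. The class is one in which two molecules become one; the level is B3LYP-D3(BJ)/def2-SVP in the gas phase, for geometries and harmonic frequencies too; for both reaction energies the reactant side's energy is taken off the product side's: a difference between the separate, relaxed molecules of the two sides. This step has an electronic reaction energy of -20.7 kcal/mol; with zero-point energy it stands at -18.0 kcal/mol: a correction of +2.7 kcal/mol. Zero-point energy is what vibrations hold even at absolute zero, and the correction is its change from the reactant side to the product side; one molecule made from two has more vibrations than the two had together. Taking every class together, over 30,156 computed steps in which two molecules become one, none larger than 28 non-hydrogen atoms, +4.5 kcal/mol is the median correction, and from +3.4 kcal/mol to +5.6 kcal/mol lie four in five; for a step whose class is not counted, that gives the rule by the count of molecules: electronic reaction energy plus 4.5 kcal/mol, margin 1.1 kcal/mol. That count is mostly of cycloadditions, though, and a whole class of any kind can lie outside its margin. The 71 steps counted for this class have their median correction at +2.7 kcal/mol, and four in five of the corrections lie between +2.5 kcal/mol and +3.0 kcal/mol; this step's own correction lies inside that range. To estimate the reaction energy with zero-point energy of a further step of this class, add 2.7 kcal/mol to its electronic reaction energy and allow a margin of 0.3 kcal/mol, and at least four in five of the counted corrections lie that near the median; both margins are on the correction between the two kinds of energy, neither on the level's own error. Here the rule by the count of molecules yields -16.2 kcal/mol and the calculation -18.0 kcal/mol: a gap of 1.8 kcal/mol, outside that rule's margin of 1.1 kcal/mol. The class's rule on this step: -20.7 kcal/mol plus 2.7 kcal/mol gives -18.0 kcal/mol, which is the computed value to the tenth; of the two the class's rule lands nearer.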